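The bonds to be made and broken are read from the labelled reaction: `CC(=O)c1cccc([C:3]#[N+:1][S-:7])c1.C[CH:2]=[CH2:5]>>CC(=O)c1cccc([C:3]2=[N:1][S:7][CH2:5][C@H:2]2C)c1`. As drawn, from left to right, this step is a 1,3-dipolar cycloaddition of a nitrile sulfide to an alkene. Two bonds have to be made, C3-C2 and S7-C5, and the drawing breaks none outright. C3-N1, drawn as a triple bond in the reactant, is drawn as a double bond in the product, and C2-C5 drops to a single bond. The nitrile sulfide `CC(=O)c1cccc([C:3]#[N+:1][S-:7])c1` carries a formal positive charge on N1 and a formal negative charge on S7, and the product `CC(=O)c1cccc([C:3]2=[N:1][S:7][CH2:5][C@H:2]2C)c1` is drawn with no formal charges. C3 is bonded to a benzene ring, and an acetyl group stands on that ring meta to C3. The alkene `[CH2:5]=[CH:2]C` is propene: C2 bears one hydrogen and a methyl group, and C5 is the methylene end with two hydrogens. The new bonds join the methyl-bearing carbon C2 to C3 and the methylene end C5 to S7. In the product, C3 has three bonded neighbours, namely the benzene ring, N1 and C2, and S7 has two, N1 and C5. These atoms lie in a five-membered ring of C3, N1, S7, C5 and C2. C2 is a stereocentre, bonded to C3, C5, the methyl group and one hydrogen, and the product is drawn with one defined configuration there. A barrier is counted from the separated molecules; the level is B3LYP-D3(BJ)/def2-SVP throughout, and the kind of energy is electronic; the geometries are those optimised in the gas phase, and a solvent model enters by single-point energies on them. From the gas phase to a conductor-like polarizable continuum model of toluene this step's barrier goes from 5.9 kcal/mol to 7.1 kcal/mol; the shift with the change of medium is +1.2 kcal/mol. Looking at all 570 counted steps of this class, the shifts centre on a median of +1.4 kcal/mol, with eight of ten inside +0.9 kcal/mol to +2.3 kcal/mol; this step belongs to those counted and lies within that span. Turning to a further step of this class, add 1.4 kcal/mol to the value in the gas phase, and the result estimates that step's barrier in the conductor-like model of toluene; that estimate has a margin of 0.9 kcal/mol, the span's greatest distance from the median; the margin is as wide as the shift scatters in the class and says nothing of a model's accuracy; more than half of the median shift is margin here (0.9 kcal/mol of 1.4 kcal/mol): the direction carries to a further step, the size much less so. For the step at hand, 5.9 kcal/mol plus 1.4 kcal/mol gives 7.3 kcal/mol, and the calculation in the conductor-like model of toluene has 7.1 kcal/mol, a distance of 0.2 kcal/mol, inside the margin; with nothing added the gap would be 1.2 kcal/mol.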